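We start at the reactant end of the path, where each of the two molecules still has exactly the bonds it is drawn with. Let us put the whole step on the board: `C[CH:2]=[N+:7]=[N-:6].CCC[C:5]#[N:4]>>CCC[C:5]1=[N:4][N:6]=[N:7][C@@H:2]1C`. As drawn, from left to right, this step is a 1,3-dipolar cycloaddition of a diazo compound to a nitrile.

Take the left partner. C2 carries a methyl group and one hydrogen, and it is doubly bonded to N7. N7 bears the positive formal charge and is doubly bonded to N6, which bears the negative one. So the chain of C2, N7 and N6 holds both formal charges on its two nitrogens. The other partner has a propyl chain on C5, and C5 is triply bonded to N4.

Now the right-hand side. Five atoms stand in one ring there: C2, C5, N4, N6 and N7. Two bonds form to close it, C2-C5 and N6-N4. C2-N7 drops to a single bond. C5-N4 is drawn triple on the left and double on the right. The formal charges on N7 and N6 are gone from the drawing. The methyl group stays on C2, and the propyl chain stays on C5.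

What we want from the path is a place and a height, so we fix our terms. Energies are given in electronic energy at B3LYP-D3(BJ)/def2-SVP in the gas phase, unless something else is named, and a barrier is counted from the complex of the two partners. The bond orders are of Wiberg's kind, in the IAO basis and the charges are IAO charges.

Let us keep our eyes on two pairs of atoms, C2 with C5 and N6 with N4. The computed path tells us that at 26% of the stretch of the path in which the bonds change the electronic energy at B3LYP-D3(BJ)/def2-SVP in the gas phase is 21.9 kcal/mol above the complex of the two partners, with C2-C5 at 2.21 Å (bond order 0.24), N6-N4 at 2.43 Å (0.14).

Where does the transition state lie? The transition state lies at 38% of the stretch of the path in which the bonds change.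

How far have the bond changes come at that saddle point? Judged by how far the bond changes have come at the transition state, 34% on average (under 40% early, over 60% late), the transition state is early; the per cent of the stretch says where it lies on the way, which is another measure.

How high does the energy stand there? The calculation gives a barrier of 23.9 kcal/mol in electronic energy above the complex of the two partners at B3LYP-D3(BJ)/def2-SVP in the gas phase. Right beside it we write a barrier of 25.3 kcal/mol in electronic energy above the complex of the two partners at ωB97M-V/def2-TZVP//B3LYP-D3(BJ)/def2-SVP in the gas phase. Along the path the bonds change in one stage.

Then we return to the same two pairs, C2 with C5 and N6 with N4. In the calculation, at 98% of the stretch of the path in which the bonds change the electronic energy at B3LYP-D3(BJ)/def2-SVP in the gas phase is 1.2 kcal/mol below the complex of the two partners, with C2-C5 at 1.52 Å (bond order 0.96), N6-N4 at 1.59 Å (0.92). At 98% of that stretch the path is not yet at its end: the energy there lies 4.8 kcal/mol above the minimum at the product end of the path. The step as a whole carries a -6.0 kcal/mol reaction energy in electronic energy between the minima at the two ends of the path at B3LYP-D3(BJ)/def2-SVP in the gas phase.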